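In `C[c:8]1[cH:1][o:3][c:6](=O)o1` five atoms make up a ring. C8 bears a methyl group and is joined to C1, which bears a hydrogen. C1 is bonded to the ring oxygen O3, and O3 is bonded to C6, the carbonyl carbon. C6 is tied to C8 through the second ring oxygen. In the product `C[C@:8]1([CH:1]=[O:3])O[C:6]1=O` that second oxygen, C6 and C8 make up a ring of three atoms, and C1 with O3 hangs on C8 as a formyl group. The full change is `C[c:8]1o[c:6](=O)[o:3][cH:1]1>>C[C@:8]1([CH:1]=[O:3])O[C:6]1=O`. Reading one structure against the other, C6-O3 breaks and C6-C8 forms. C1-O3 rises to a double bond. C8-C1 drops to a single bond. The reacting atoms C6, O3, C1 and C8 close a ring of four atoms at the transition state.

The forecaster reasoned that a relaxed, delocalized ring of five atoms is traded for a small ring holding a carbonyl group. It reasoned that the product should therefore lie high above the reactant. From this the forecaster concluded that the transition state would be late and that the barrier would be very high. The forecaster pictured the acyl carbon swinging out of the ring and turning toward C8. It expected the bond to O3 to lengthen before the acyl carbon came within bonding distance of C8. The forecaster expected the path to pass through an opened arrangement before the new bond closes, so it expected two stages through a single transition state.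

Two conventions are needed for the walk along the path. For the energies, barriers are counted from the minimum at the reactant end of the path; unless something else is named they are given in electronic energy, in the gas phase, at B3LYP-D3(BJ)/def2-SVP. For the bonds, the bond orders are of Wiberg's kind, in the IAO basis.

The place to look at the reactant end is C6, with its old partner O3 on one side and its new partner C8 on the other. The calculation gives these positions: 3% into the stretch of the path in which the bonds change, the electronic energy at B3LYP-D3(BJ)/def2-SVP in the gas phase stands at 23.5 kcal/mol above the minimum at the reactant end of the path; C6-C8 is 2.14 Å long (bond order 0.01), C6-O3 is 1.48 Å long (0.89).

How do the two bonds at C6 share out the path? On the sequence, the blind forecast that C6-O3 would change before C6-C8 along the path holds: along the path C6-O3 changes before C6-C8. The calculation locates each change: C6-O3 is half changed at 33% of the stretch of the path in which the bonds change, and C6-C8 is half changed at 72% of that stretch.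

Where does the summit stand among these marks? According to the calculation, the transition state comes at 62% of that stretch. On its position, the blind forecast that the transition state would be late does not hold: judged by how far the bond changes have come, the transition state is central. On the course of the path, the forecast that the path would run in two stages does not hold: the path has a single stage.

How high is the summit? The calculation gives a barrier of 66.7 kcal/mol in electronic energy above the minimum at the reactant end of the path at B3LYP-D3(BJ)/def2-SVP in the gas phase. With the second functional on the same geometry it gives a barrier of 68.0 kcal/mol in electronic energy above the minimum at the reactant end of the path at ωB97M-V/def2-TZVP//B3LYP-D3(BJ)/def2-SVP in the gas phase. On the height, the blind forecast of 62.0 kcal/mol for the barrier in electronic energy above the minimum at the reactant end of the path at B3LYP-D3(BJ)/def2-SVP in the gas phase came out 4.7 kcal/mol too low.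

Beyond the summit the same two distances at C6 remain the thing to watch, now with the small ring in view. At the product end the calculation gives this arrangement: 100% into the stretch of the path in which the bonds change, the electronic energy at B3LYP-D3(BJ)/def2-SVP in the gas phase stands at 47.1 kcal/mol above the minimum at the reactant end of the path; C6-C8 is 1.56 Å long (bond order 0.81), C6-O3 is 2.42 Å long (0.04).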